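Student: What does this step join, and how far do I correct the reaction energy that comes with it?

Tutor: Begin with the groups on the reacting atoms in the drawing: `Fc1ccccc1[C:2]#[N+:8][S-:4].Cl[C:5]#[CH:9]>>Fc1ccccc1-[c:2]1[n:8][s:4][c:5](Cl)[cH:9]1`. The step drawn here, read from left to right, is a 1,3-dipolar cycloaddition of a nitrile sulfide to an alkyne.

On the left stands the nitrile sulfide `Fc1ccccc1[C:2]#[N+:8][S-:4]`, whose reacting chain runs from C2 through N8 to S4. C2 carries an aryl ring, and that ring has a fluorine on the carbon next to its point of attachment. The drawing puts a formal plus charge on N8 and a formal minus charge on S4. Its partner is the alkyne `[CH:9]#[C:5]Cl`, in which C5 bears the chlorine and C9 bears a hydrogen. On the right stands one neutral molecule, the isothiazole `Fc1ccccc1-[c:2]1[cH:9][c:5](Cl)[s:4][n:8]1`, with a five-membered ring made of C2, N8, S4, C5 and C9.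

Two bonds are new on the product side. C2-C9 forms between the aryl-bearing carbon of the dipole and the hydrogen-bearing carbon of the alkyne. S4-C5 forms between the sulfur and the chlorine-bearing carbon. No bond is gone from the drawing. C2-N8 and C9-C5 are both drawn triple on the left, and on the right both are bonds of the new ring.

The class is one in which two molecules become one; the two reaction energies told here are taken between the separate, relaxed molecules of the two sides, as the product side's energy less the reactant side's; everything here is at B3LYP-D3(BJ)/def2-SVP in the gas phase, the geometries and harmonic frequencies too. In electronic energy the reaction energy is -85.2 kcal/mol, with zero-point energy -81.2 kcal/mol: this step's correction comes to +4.0 kcal/mol. Zero-point energy is what vibrations hold even at absolute zero; where two molecules join, part of their translation and rotation turns into new vibrations, which add to the product side's zero-point energy. Taking every class together, over 22,029 computed steps in which two molecules become one, none larger than 28 non-hydrogen atoms, the corrections centre on a median of +4.5 kcal/mol, with four in five between +3.4 kcal/mol and +5.6 kcal/mol; without a class to go by, the estimate is the electronic reaction energy plus 4.5 kcal/mol, give or take 1.1 kcal/mol. That count is mostly of cycloadditions, though, and a whole class of any kind can lie outside its margin. Counting this class alone, 396 steps give a median correction of +4.1 kcal/mol, four in five between +3.6 kcal/mol and +4.8 kcal/mol; this step lies inside that range. On a further step of the class the estimate of the reaction energy with zero-point energy is its electronic reaction energy plus 4.1 kcal/mol, give or take 0.7 kcal/mol (how far that range reaches from its median); a margin here is on the correction alone, not on the reaction energy's own accuracy. This step by the coarser rule: -80.7 kcal/mol, against -81.2 kcal/mol from the calculation, a gap of 0.5 kcal/mol, inside that rule's margin of 1.1 kcal/mol. The class's rule yields -85.2 kcal/mol plus 4.1 kcal/mol, that is -81.1 kcal/mol, and leaves 0.1 kcal/mol to the computed -81.2 kcal/mol: inside the class's margin of 0.7 kcal/mol; on this step the class's rule is the closer of the two.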